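`O=[C:6]=[CH:1]Cl.C1C[CH:3]=[CH:7]1`

Start with the bonds, and take them by their labels. C1-C3 forms and C6-C7 forms. C1-C6, drawn double in the ketene, drops to a single bond, and C7-C3, drawn double in the ring alkene, drops to a single bond as well. That is the whole list of changes.

Now look at the two molecules you are bringing together. One is `O=[C:6]=[CH:1]Cl`: C6 carries the oxygen, and C1 carries the chlorine and one hydrogen. The other is `C1C[CH:3]=[CH:7]1`, a four-membered ring in which C3 and C7 are the two alkene carbons. What do you get when both new bonds are closed? You get `O=[C:6]1[C@@H:1](Cl)[C@@H:3]2CC[C@H:7]12`. C6, C1, C3 and C7 now make up a second four-membered ring, and it shares the C7-C3 edge with the ring that was already there. C6 keeps its oxygen, and C1 keeps its chlorine. Written as one line, the step is `O=[C:6]=[CH:1]Cl.C1C[CH:3]=[CH:7]1>>O=[C:6]1[C@@H:1](Cl)[C@@H:3]2CC[C@H:7]12`.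

Where do the geometries come from? The saddle point and the minima on both sides of it were optimised at B3LYP-D3(BJ)/def2-SVP in the gas phase. Every other level you will hear about is a single point on those same structures.

Here are the open questions. How high is the barrier at the level that found the geometries? What does each of the other levels give for it? And by how much does each differ from the geometry's own level?

Before any energy, one convention: what follows is electronic energy at B3LYP-D3(BJ)/def2-SVP in the gas phase wherever nothing else is named, with each barrier counted from the separated molecules.

Now to the barrier itself, going level by level: the barrier in electronic energy above the separated molecules in the gas phase, always with the saddle point and the minima on both sides as optimised at B3LYP-D3(BJ)/def2-SVP, comes to 12.9 kcal/mol at B3LYP-D3(BJ)/def2-SVP, 14.9 kcal/mol at B3LYP-D3(BJ)/def2-TZVP, 18.0 kcal/mol at M06-2X/def2-TZVP and 18.2 kcal/mol at ωB97M-V/def2-TZVP.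

The reaction energies deserve a paragraph of their own. For the ring closure, the geometry's own level yields a -37.6 kcal/mol reaction energy in electronic energy between the separate, relaxed molecules of the two sides at B3LYP-D3(BJ)/def2-SVP in the gas phase. Keeping the name of the method and exchanging the basis set, you find a -31.8 kcal/mol reaction energy in electronic energy between the separate, relaxed molecules of the two sides at B3LYP-D3(BJ)/def2-TZVP//B3LYP-D3(BJ)/def2-SVP in the gas phase. Next in the row stands a -34.9 kcal/mol reaction energy in electronic energy between the separate, relaxed molecules of the two sides at M06-2X/def2-TZVP//B3LYP-D3(BJ)/def2-SVP in the gas phase. The fourth entry is a -37.7 kcal/mol reaction energy in electronic energy between the separate, relaxed molecules of the two sides at ωB97M-V/def2-TZVP//B3LYP-D3(BJ)/def2-SVP in the gas phase.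

What remains are the shifts of the barrier against the geometry's own level, in the same order of levels. To begin, in electronic energy in the gas phase, the change from B3LYP-D3(BJ)/def2-SVP to B3LYP-D3(BJ)/def2-TZVP//B3LYP-D3(BJ)/def2-SVP raises the barrier, counted from the separated molecules, by 2.0 kcal/mol. Then, in electronic energy in the gas phase, the change from B3LYP-D3(BJ)/def2-SVP to M06-2X/def2-TZVP//B3LYP-D3(BJ)/def2-SVP raises the barrier, counted from the separated molecules, by 5.1 kcal/mol. And finally, in electronic energy in the gas phase, the change from B3LYP-D3(BJ)/def2-SVP to ωB97M-V/def2-TZVP//B3LYP-D3(BJ)/def2-SVP raises the barrier, counted from the separated molecules, by 5.3 kcal/mol.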